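In `FC(F)(F)[C:4]#[N+:6][O-:8]` the carbon C4 carries a trifluoromethyl group and is joined to N6, which bears a formal positive charge; O8 is bonded to N6 and bears the formal negative charge. In `CC/[CH:1]=[N:7]/C` the double bond runs from C1, which carries an ethyl group and one hydrogen, to N7, which carries a methyl group. The two molecules meet in `FC(F)(F)[C:4]#[N+:6][O-:8].CC/[CH:1]=[N:7]/C>>CC[C@H:1]1[O:8][N:6]=[C:4](C(F)(F)F)[N:7]1C`. The step drawn here, read from left to right, is a 1,3-dipolar cycloaddition of a nitrile oxide to an imine.

Two bonds form, C4-N7 and O8-C1, and the product holds a five-membered ring of C1, O8, N6, C4 and N7. N7-C1 drops to a single bond, and C4-N6, drawn triple on the left, is drawn double on the right. The trifluoromethyl group stays on C4, the ethyl group on C1 and the methyl group on N7. At the saddle point the reacting atoms form a ring of five atoms. This saddle point and the minima on both sides were optimised at B3LYP-D3(BJ)/def2-SVP in the gas phase, and every other level here is a single point on those geometries. How high is the barrier at each level, and how far do the numbers differ from one level to another? Energies are given in electronic energy at B3LYP-D3(BJ)/def2-SVP in the gas phase and a barrier is counted from the separated molecules, unless something else is named.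

The first single point changes the basis set alone: from B3LYP-D3(BJ)/def2-SVP to B3LYP-D3(BJ)/6-31G(d)//B3LYP-D3(BJ)/def2-SVP the barrier, counted from the separated molecules, moves by 0.9 kcal/mol: the two values count as about the same; both barriers are in electronic energy in the gas phase. Four levels then change functional and basis set at once. With the first of them, from B3LYP-D3(BJ)/def2-SVP to M06-2X/def2-TZVP//B3LYP-D3(BJ)/def2-SVP the barrier, counted from the separated molecules, rises by 5.4 kcal/mol; both barriers are in electronic energy in the gas phase. With the second, from B3LYP-D3(BJ)/def2-SVP to PBE0-D3(BJ)/def2-TZVP//B3LYP-D3(BJ)/def2-SVP the barrier, counted from the separated molecules, rises by 3.1 kcal/mol; both barriers are in electronic energy in the gas phase. With the third, from B3LYP-D3(BJ)/def2-SVP to ωB97M-V/def2-TZVP//B3LYP-D3(BJ)/def2-SVP the barrier, counted from the separated molecules, rises by 4.5 kcal/mol; both barriers are in electronic energy in the gas phase. With the fourth, from B3LYP-D3(BJ)/def2-SVP to ωB97X-D/def2-TZVP//B3LYP-D3(BJ)/def2-SVP the barrier, counted from the separated molecules, rises by 5.9 kcal/mol; both barriers are in electronic energy in the gas phase. For the step itself, the barrier in electronic energy above the separated molecules in the gas phase, always with the saddle point and the minima on both sides as optimised at B3LYP-D3(BJ)/def2-SVP, comes to 3.0 kcal/mol at B3LYP-D3(BJ)/def2-SVP, 2.1 kcal/mol at B3LYP-D3(BJ)/6-31G(d), 8.4 kcal/mol at M06-2X/def2-TZVP, 6.1 kcal/mol at PBE0-D3(BJ)/def2-TZVP, 7.5 kcal/mol at ωB97M-V/def2-TZVP and 8.9 kcal/mol at ωB97X-D/def2-TZVP.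

Now the reaction energies, taken in the same order of levels. The level of the geometries has a reaction energy that comes to -45.4 kcal/mol in electronic energy between the separate, relaxed molecules of the two sides at B3LYP-D3(BJ)/def2-SVP in the gas phase. The change of basis set comes with a reaction energy that comes to -47.7 kcal/mol in electronic energy between the separate, relaxed molecules of the two sides at B3LYP-D3(BJ)/6-31G(d)//B3LYP-D3(BJ)/def2-SVP in the gas phase. Of the four other levels, the first two give a reaction energy that comes to -49.2 kcal/mol in electronic energy between the separate, relaxed molecules of the two sides at M06-2X/def2-TZVP//B3LYP-D3(BJ)/def2-SVP in the gas phase and a reaction energy that comes to -47.9 kcal/mol in electronic energy between the separate, relaxed molecules of the two sides at PBE0-D3(BJ)/def2-TZVP//B3LYP-D3(BJ)/def2-SVP in the gas phase. The remaining two give a reaction energy that comes to -51.0 kcal/mol in electronic energy between the separate, relaxed molecules of the two sides at ωB97M-V/def2-TZVP//B3LYP-D3(BJ)/def2-SVP in the gas phase and a reaction energy that comes to -46.6 kcal/mol in electronic energy between the separate, relaxed molecules of the two sides at ωB97X-D/def2-TZVP//B3LYP-D3(BJ)/def2-SVP in the gas phase.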